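A: Here is the step as drawn: `c1cc(/[N:7]=[CH:1]/[C@@H](C)[C@H](CC)C)ccc1F.C1CC[N:3](/[CH:2]=[CH:8]\C)[C@@H]1[C:9](=O)[OH:5]>>[C@@H](C)([C@H](C)[C@@H:1]([NH:7]c1ccc(cc1)F)[C@@H:8](C)/[CH:2]=[N+:3]1\CCC[C@H]1[C:9]([O-:5])=O)CC`. C1 carries a hydrogen and a branched alkyl chain, and a double bond joins it to N7, which bears a para-fluorophenyl ring. C8 carries a methyl group and is double-bonded to C2, and C2 sits on N3. The proline ring has five members. The ring carbon next to N3 bears the carboxylic acid, whose O5 holds H5. What happens here is an addition of a proline enamine to an imine.

B: Which bonds change?

A: C1-C8 forms, H5-O5 breaks and N7-H5 forms. C2-C8 becomes single, C1-N7 falls to a single bond, and N3-C2 becomes double. In the product N3 carries a positive formal charge and O5 a negative one.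

B: What would one have guessed for the barrier from the structures alone?

A: The forecaster reasoned that attraction between the two partners should offset much of the intrinsic cost. It expected a penalty from the branched substituent next to C1 and a smaller one from the methyl on C8. It expected poor stabilisation of the charge separation at the transition state, apart from the close contact of the carboxylate and iminium portions. It concluded that the saddle point should lie above the separated reactants.

B: And the energy of the whole step?

A: The forecaster reasoned that turning a carbon-carbon pi bond and a carbon-nitrogen pi bond into a sigma bond should be strongly favourable. It expected the charged product to give back a good part of that gain. It thought that the adjacent opposite charges and the contact of the new amine hydrogen with the carboxylate would compensate partly. It concluded that the step should release energy on balance.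

B: How high does the barrier lie, then?

A: For the energies, barriers start from the separated molecules, as gas-phase electronic energy, if nothing else is said. The source of energies and structures is OrbMol v2 (a neural network potential). The calculation finds a barrier that comes to 5.1 kcal/mol above the isolated molecules, in electronic energy. The blind guess of 5.0 kcal/mol for the barrier in electronic energy above the isolated molecules lay 0.1 kcal/mol too low. The path was traced from a single starting conformer.

B: That is bare electronic energy. What comes in with free energy?

A: The treatment of low modes after Grimme gives each vibration an entropy between that of a harmonic oscillator and that of a free rotor, closer to the rotor the softer the vibration, and leaves zero-point energy and enthalpy harmonic. The barrier counted from the separated molecules goes up by 17.5 kcal/mol once free energy (low modes treated after Grimme, at 298 K and 1 atm) is used instead of electronic energy. The free-energy count gives a barrier that comes to 22.6 kcal/mol above the separate molecules, in free energy.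

B: Those count from the isolated molecules. What about the other zero?

A: From the partners' complex the electronic barrier is 13.4 kcal/mol higher than from the isolated molecules. The saddle point then carries a barrier that comes to 18.5 kcal/mol above the partners' complex, in electronic energy. Its free-energy counterpart is a barrier that comes to 21.3 kcal/mol above the partners' complex, in free energy.

B: Where does the step lead?

A: The step shows a reaction energy of 3.5 kcal/mol between the path's two minima (from the complex, not from the separated molecules), in electronic energy. The two sides show a reaction energy of -9.9 kcal/mol between the isolated, relaxed molecules of both sides, in electronic energy. The blind guess of -10.0 kcal/mol for the reaction energy in electronic energy between the separated, relaxed molecules of the two sides proved 0.1 kcal/mol too low. The potential was trained to match ωB97M-V with def2-TZVPD. The energy of the saddle point was lowered by three tenths of a kcal/mol, a correction fitted to DFT on like steps.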